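Student: Which bonds change in this anion, and how high is the climb?

Tutor: Let's begin with the drawing: `CC(C)C[C:3]1([C:2](=[O:4])[N-:1][Cl:7])CC1>>CC(C)C[C:3]1([N:1]=[C:2]=[O:4])CC1.[Cl-:7]`. The anion holds a three-membered carbon ring. C3 belongs to that ring and also bears a branched alkyl chain and the carbonyl carbon C2. C2 carries O4 as a double bond and is joined to N1. N1 bears the formal negative charge and the chlorine, Cl7.

As drawn, from left to right, this step is a Hofmann rearrangement of an N-haloamide anion to an isocyanate and a halide ion.

Now compare the two sides. C3-N1 forms, C3-C2 breaks and N1-Cl7 breaks, and C2-N1 rises to a double bond. The ring and the alkyl chain stay as drawn. That leaves us with some open questions. How stretched are the bonds at the saddle point? Does one bond move ahead of the others? Where does the negative charge go?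

Take the lengths first. The starting anion has a C3-C2 distance of 1.53 Å at the reactant end of the path and an N1-Cl7 distance of 1.82 Å. The optimised saddle point has lengths of 2.04 Å for C3-N1 and 1.64 Å for C3-C2 and 2.43 Å for N1-Cl7 at the transition state. The nitrogen finishes with a C3-N1 distance of 1.42 Å at the product end of the path.

How far has each bond come? For that measure, the bond orders are of Wiberg's kind, in the IAO basis and the charges are IAO charges, at B3LYP-D3(BJ)/ma-def2-SVP (with p functions on hydrogen). N1-Cl7 stands at 65% of its change in bond order at the transition state, while C3-N1 stands at 27% of its change in bond order. C3-C2 stands at 30% of its change in bond order. As for the sequence, along the path N1-Cl7 changes before C3-N1. Along the path the bonds change in one stage. The three forming and breaking bonds have made 41% of their change in bond order on average at the transition state, and this is a central transition state.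

Next, the charge. The chlorine starts with a charge of -0.15 e on Cl7 at the reactant end of the path and moves on to a charge of -0.73 e on Cl7 at the transition state. The nitrogen goes from a charge of -0.53 e on N1 at the reactant end of the path to a charge of -0.33 e on N1 at the transition state.

That brings us to your second question, the energy. For the numbers that come now, here the level is ωB97M-V/def2-TZVP//B3LYP-D3(BJ)/ma-def2-SVP (with p functions on hydrogen) in a conductor-like polarizable continuum model of water, energies are told in electronic energy and a barrier is measured from the minimum at the reactant end of the path, save where something else is named; the geometries were optimised in that medium too. The climb comes out as a 20.1 kcal/mol barrier at ωB97M-V/def2-TZVP//B3LYP-D3(BJ)/ma-def2-SVP (with p functions on hydrogen) in a conductor-like polarizable continuum model of water, in electronic energy, above the minimum at the reactant end of the path. The step ends with a -38.5 kcal/mol reaction energy at ωB97M-V/def2-TZVP//B3LYP-D3(BJ)/ma-def2-SVP (with p functions on hydrogen) in a conductor-like polarizable continuum model of water, in electronic energy, between the minima at the two ends of the path.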